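`FC(F)(F)[C:3]#[N+:5][S-:2].C/[CH:1]=[N:9]/c1ccc(Cl)cc1>>C[C@H:1]1[S:2][N:5]=[C:3](C(F)(F)F)[N:9]1c1ccc(Cl)cc1`

`FC(F)[C:3]#[N+:5][S-:2].C/[CH:1]=[N:9]/c1ccc(Cl)cc1>>C[C@H:1]1[S:2][N:5]=[C:3](C(F)F)[N:9]1c1ccc(Cl)cc1`

One class holds both reactions shown: taken from left to right as drawn, either one is a 1,3-dipolar cycloaddition of a nitrile sulfide to an imine.

One atom separates the two structures: the trifluoromethyl member carries a third fluorine on the carbon attached to C3, and the difluoromethyl member carries a hydrogen in that place. The left-hand side of each reaction holds two molecules. One is the nitrile sulfide, an open chain of C3, N5 and S2 with a triple bond C3-N5, a positive formal charge on N5 and a negative formal charge on S2. The other, common to both members, is the imine, with a double bond N9-C1, a methyl group and a hydrogen on C1, and a para-chlorophenyl group on N9. The right-hand side of each reaction holds one molecule, a five-membered ring that runs from C1 through S2, N5, C3 and N9 back to C1, and it carries no formal charges. The right-hand side has two bonds that the left-hand side lacks: C3-N9 forms and S2-C1 forms. N9-C1 drops to a single bond, and C3-N5, triple on the left-hand side, is a double bond in the ring. No pair of bonded atoms comes apart. The changed group stands directly on C3 on both sides: at the carbon end of the nitrile sulfide on the left-hand side, and on the ring carbon between N5 and N9 on the right-hand side. C3 is an atom whose bonds change.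

The four numbers rest on the structures optimised in the gas phase; what is compared throughout is the electronic reaction energy at B3LYP-D3(BJ)/def2-SVP; one definition serves both members: right-hand side less left-hand side, taken between the separate, relaxed molecules of the two sides; lower means further towards the negative; at 1.0 kcal/mol or less apart, two reaction energies are too close to call. In the gas phase the trifluoromethyl member shows a reaction energy of -47.1 kcal/mol, the difluoromethyl member one of -47.3 kcal/mol; neither is named as the lower, since 0.2 kcal/mol is too close to call. For the reaction energy in a conductor-like polarizable continuum model of acetonitrile the calculation returns -47.3 kcal/mol for the trifluoromethyl member and -45.4 kcal/mol for the difluoromethyl member; the trifluoromethyl member's reaction energy is the lower of the two, by 1.9 kcal/mol. Subtracting the trifluoromethyl member's reaction energy from the difluoromethyl member's gives the energy of a formal exchange: the difluoromethyl member's reaction forwards, the trifluoromethyl member's backwards. On going from the gas phase to the conductor-like model of acetonitrile the reaction energy of the trifluoromethyl member shifts by -0.2 kcal/mol, the one of the difluoromethyl member by +1.9 kcal/mol; with its sign, the difference is -0.2 kcal/mol before and +1.9 kcal/mol after the change, 2.1 kcal/mol apart. Within the class (67 counted pairs from 56 reactions), a pair's difference changes by a median of 1.8 kcal/mol, against 2.6 kcal/mol for a reaction energy alone, both as sizes; in eight pairs out of ten the change is 2.4 kcal/mol or less; a lower member can be named in the gas phase in 51 pairs: in the conductor-like model of acetonitrile the same member is lower in 48, the other in 1, and the call is too close in 2; the pairs counted for the class include this pair. For a pair of the class that was not counted, carry the difference in the gas phase over unchanged; eight times out of ten the difference in the conductor-like model of acetonitrile lies within 2.4 kcal/mol of that; in 48 of the 51 ranked pairs the lower member stays the same; single reaction energies are shifted more, but less than twice as much: 2.6 kcal/mol against 1.8 kcal/mol in the median; what is measured is the change of medium, not the error of the continuum model. This pair's own difference changes by 2.1 kcal/mol between the two settings, within the rule's 2.4 kcal/mol; no ranking can be given in the gas phase; in the conductor-like model of acetonitrile the trifluoromethyl member is the lower.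

How often such an estimate holds was counted on some computed cases of the class; for further cases it may hold less often.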